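Where, between its two ends, does the saddle point of the step `C1COC([C:3]#[N+:8][N-:1][CH:9]=[CH2:5])O1>>C1COC([C:3]2=[N:8][N:1]=[CH:9][CH2:5]2)O1` stand? The step drawn here, read from left to right, is a 1,5-electrocyclisation of an N-vinyl nitrile imine.

Read from the drawing, the reactant is an open chain of five atoms, C3, N8, N1, C9 and C5, with a positive formal charge on N8 and a negative one on N1. C3 carries a five-membered ring with two oxygen atoms, and C5 is the methylene end of the vinyl group on N1. One new bond is drawn, C3-C5, and it closes a five-membered ring from those same chain atoms. No bond is drawn as breaking. The rest is a redistribution within the chain: C3-N8 goes from triple to double, C9-C5 drops to a single bond and N1-C9 rises to a double bond, while N1-N8 is drawn single on both sides.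

This leaves several open questions. How wide is the gap between C3 and C5 at the saddle point, and how much of the new bond exists there? What has happened along the chain by then? Does the charge on the two carbons that meet shift on the way up?

By bond order is meant the Wiberg bond order in the IAO basis, by charge the IAO charge, at B3LYP-D3(BJ)/def2-SVP. The optimised saddle point has C3-C5 at 2.40 Å at the transition state, against C3-C5 at 1.50 Å at the product end of the path. The same structure carries a bond order of 0.33 for C3-C5 at the transition state, and C3-C5 has covered 26% of the way to its product bond order. Along the chain, the calculation finds a bond order of 2.03 for C3-N8 and a bond order of 1.57 for C9-C5. The two bonds to N1 stand at a bond order of 1.35 for N1-C9 and a bond order of 1.34 for N1-N8. Along the path the bonds change in one stage, and this is an early transition state.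

Now the two carbons that meet. The calculation places C3 with a charge of -0.07 e at the reactant end of the path, then C3 with a charge of 0.00 e at the transition state. At the other end of the new bond it places C5 with a charge of -0.36 e at the reactant end of the path, then C5 with a charge of -0.36 e at the transition state.

How high is the climb, and how much does its height depend on the method? What follows is electronic energy at B3LYP-D3(BJ)/def2-TZVP on geometries from B3LYP-D3(BJ)/def2-SVP in the gas phase wherever nothing else is named, with each barrier counted from the minimum at the reactant end of the path. Reaching the saddle point takes a barrier in electronic energy above the minimum at the reactant end of the path at B3LYP-D3(BJ)/def2-TZVP//B3LYP-D3(BJ)/def2-SVP in the gas phase that comes to 16.5 kcal/mol. Across the functionals tried, keeping the structures of the saddle point and of the minima on both sides as B3LYP-D3(BJ)/def2-SVP gave them, the barrier in electronic energy above the minimum at the reactant end of the path in the gas phase is 17.0 kcal/mol at B3LYP-D3(BJ)/def2-SVP, 16.1 kcal/mol at M06-2X/6-31G(d), 13.8 kcal/mol at ωB97M-V/def2-TZVP, 15.7 kcal/mol at ωB97X-D/6-311+G(d,p) and 16.5 kcal/mol at B3LYP-D3(BJ)/def2-TZVP. With a continuum medium added, going from the gas phase to the SMD (solvation model based on density) continuum model of acetonitrile at B3LYP-D3(BJ)/def2-SVP, in electronic energy, moves the barrier, counted from the reactant at its lowest located minimum, by 0.8 kcal/mol, which counts as about the same.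

The step ends with a reaction energy in electronic energy between the minima at the two ends of the path at B3LYP-D3(BJ)/def2-TZVP//B3LYP-D3(BJ)/def2-SVP in the gas phase that comes to -38.3 kcal/mol. B3LYP-D3(BJ)/def2-TZVP puts this step's reaction energy too high: on the same geometries ωB97M-V/def2-TZVP gives -49.6 kcal/mol.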